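What could the forecaster see, and what lay out of its sight? It saw the two structures, the bonds that change, the level, the medium and the question asked. It saw none of the numbers of the calculation. The step as drawn is `c1ccc(-[c:9]2cc[c:3]([O:2][CH2:5][CH:6]=[CH2:1])[cH:10][cH:11]2)cc1>>C1=C[C:9](c2ccccc2)=[CH:11][C@@H:10]([CH2:1][CH:6]=[CH2:5])[C:3]1=[O:2]`. As drawn, from left to right, this step is a Claisen-type [3,3]-sigmatropic rearrangement of an allyl vinyl or allyl aryl ether, sulfide or amine.

Start with the atoms. O2 is bonded to the ring carbon C3 and carries the allyl chain of C5, C6 and C1. C10 is a ring neighbour of C3, and C9, across the ring from C3, bears the phenyl group. One bond forms, C10-C1, and one breaks, O2-C5. In the drawn product C3 is a ketone carbon, with C3-O2 as a double bond. C10 now carries one hydrogen and the allyl group, in which C5-C6 is the double bond and C6-C1 a single bond. The benzene ring of the ether has become a ring with two carbon-carbon double bonds and a ketone carbon.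

What should such a step cost? The forecaster reasoned that the ring would pay for losing its benzene character at the transition state. It expected the boat arrangement to add to that cost through eclipsing and poorer alignment of the allyl and aryl ends.

How long should the two bonds be at the top of the path? The forecaster pictured a dissociative transition state with O2-C5 considerably stretched and C10-C1 still long. It reasoned that the cost to the ring would make bond formation lag further. It expected C10-C1 to stay the longer of the two.

And where should the saddle point lie along the path? The forecaster judged the product to be less stable than the ether, and it concluded that the transition state should be displaced toward the product side and late.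

Now the calculation. Is there a genuine saddle point to measure? The optimised structure has a single imaginary frequency of 329i cm-1. Which bonds move in that mode? C10-C1 makes up 57% of the stretching of the two forming and breaking bonds in the imaginary mode, and O2-C5 makes up 43% of the stretching of the two forming and breaking bonds in the imaginary mode.

How high is the pass? Here the level is ωB97M-V/def2-TZVP//B3LYP-D3(BJ)/def2-SVP in the gas phase, energies are told in free energy (harmonic, 1 atm) and a barrier is measured from the minimum at the reactant end of the path, save where something else is named. The transition state computed for this step is a boat; the chair lies lower in energy. The calculation gives a barrier of 43.7 kcal/mol above the minimum at the reactant end of the path, in free energy (harmonic, 1 atm) at ωB97M-V/def2-TZVP//B3LYP-D3(BJ)/def2-SVP in the gas phase. The blind forecast of 36.5 kcal/mol for the barrier in free energy (harmonic, 1 atm) above the minimum at the reactant end of the path at ωB97M-V/def2-TZVP//B3LYP-D3(BJ)/def2-SVP in the gas phase was 7.2 kcal/mol too low. The step as a whole comes with a 9.4 kcal/mol reaction energy between the minima at the two ends of the path, in free energy (harmonic, 1 atm) at ωB97M-V/def2-TZVP//B3LYP-D3(BJ)/def2-SVP in the gas phase.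

Next the geometry, which needs a yardstick. It comes from the two ends of the path, with O2-C5 at 1.42 Å at the reactant end of the path and C10-C1 at 1.57 Å at the product end of the path. What of the new bond at the saddle point? The computed structure has C10-C1 at 2.28 Å at the transition state. The forecast of 2.30 Å for C10-C1 was 0.02 Å too long, which counts as a hit. Now O2-C5. The same structure has O2-C5 at 2.23 Å. The forecast of 2.00 Å for O2-C5 was 0.23 Å too short.

Lengths are one measure, and a second is needed. By bond order is meant the Wiberg bond order in the IAO basis, by charge the IAO charge, at B3LYP-D3(BJ)/def2-SVP. The two reacting bonds stand at a bond order of 0.33 for C10-C1 at the transition state and a bond order of 0.24 for O2-C5. Around the oxygen and along the allyl chain there are a bond order of 1.48 for C3-O2, a bond order of 1.54 for C5-C6 and a bond order of 1.42 for C6-C1. Inside the ring there are a bond order of 1.16 for C10-C3, a bond order of 1.30 for C10-C11 and a bond order of 1.50 for C11-C9.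

What happens to the charges? Each atom has to be compared with itself. The oxygen goes from O2 with a charge of -0.33 e at the reactant end of the path to O2 with a charge of -0.45 e at the transition state. Its former partner goes from C5 with a charge of -0.04 e at the reactant end of the path to C5 with a charge of -0.16 e at the transition state. At the new bond the comparison runs from C10 with a charge of -0.20 e at the reactant end of the path to C10 with a charge of -0.16 e at the transition state, and from C1 with a charge of -0.29 e at the reactant end of the path to C1 with a charge of -0.20 e at the transition state.

Does anything interrupt the path? The path has a single stage. On the question of sequence, along the path O2-C5 changes before C10-C1. How even is the change across the two bonds? The calculation has a synchronicity of 0.64 at the transition state.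

One question remains: how far along the path is the saddle point? C10-C1 has made 35% of its change in bond order at the transition state, and O2-C5 has made 75% of its change in bond order. O2-C5 is further along than C10-C1 at the transition state. On average the two forming and breaking bonds stand at 55% of their change in bond order at the transition state. The blind forecast that the transition state would be late does not hold: the saddle point is central.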